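`C[C:3](=O)[O:1]/[C:9](C)=[N:5]/c1ccc(C#N)cc1`

Notes to self on this one step, starting from the drawing. C3 carries a methyl group and a carbonyl oxygen, and it is tied to O1. O1 sits on C9, which also bears a methyl group and is double-bonded to N5. N5 carries a phenyl ring with a cyano group in the para position. The step as drawn: `C[C:3](=O)[O:1]/[C:9](C)=[N:5]/c1ccc(C#N)cc1>>C[C:3](=O)[N:5](c1ccc(C#N)cc1)[C:9](C)=[O:1]`. As drawn, from left to right, this step is a Mumm rearrangement. N5-C3 forms and O1-C3 breaks. C9-N5 drops to a single bond and C9-O1 rises to a double bond.

The forecaster reasoned that N5 would have to reach C3 through a small cyclic arrangement, which should cost energy. The cyano group should draw electron density from N5 and weaken its attack on C3, and that should push the barrier up. The methyl group on C3 should slightly deactivate the carbonyl carbon. The forecaster thought that attack on a carbonyl carbon should come before loss of the leaving group, so N5-C3 should form clearly before O1-C3 lengthens much. The forecaster judged that the step should release energy, so the transition state should sit central. The forecaster reasoned that no real tetrahedral intermediate should appear, so the path should run in one stage.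

Now the path itself. Barriers are counted from the minimum at the reactant end of the path; unless something else is named they are given in electronic energy, in the gas phase, at B3LYP-D3(BJ)/def2-SVP. For bonds, the charges are IAO charges and the bond orders are of Wiberg's kind, in the IAO basis.

For C3 and its two partners, N5 and O1, 25% into the stretch of the path in which the bonds change, the electronic energy at B3LYP-D3(BJ)/def2-SVP in the gas phase stands at 16.2 kcal/mol above the minimum at the reactant end of the path; N5-C3 is 1.97 Å long (bond order 0.34), O1-C3 is 1.74 Å long (0.50).

Where does the transition state lie? The transition state comes at 27% of the stretch of the path in which the bonds change.

The climb to that saddle point comes out as a barrier of 19.1 kcal/mol in electronic energy above the minimum at the reactant end of the path at ωB97M-V/def2-TZVP//B3LYP-D3(BJ)/def2-SVP in the gas phase. The path itself has a barrier of 16.5 kcal/mol in electronic energy above the minimum at the reactant end of the path at B3LYP-D3(BJ)/def2-SVP in the gas phase. The blind forecast of 31.0 kcal/mol for the barrier in electronic energy above the minimum at the reactant end of the path at B3LYP-D3(BJ)/def2-SVP in the gas phase came out 14.5 kcal/mol too high.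

Next, the two bonds at C3. N5-C3 is half changed at 33% of the stretch of the path in which the bonds change; O1-C3 is half changed at 27% of that stretch. Turning to the sequence, the blind forecast that N5-C3 would change before O1-C3 along the path has the numbers leaning against it: they put O1-C3 ahead, though not by enough on every measure for a firm call. As for position, the blind forecast that the transition state would be central holds: the two forming and breaking bonds have made 44% of their change in bond order at the transition state, on average: by that measure (under 40% early, over 60% late) it is central; where it lies on the way, in per cent of the stretch, is another measure.

Back at C3 with N5 and O1, 50% into the stretch of the path in which the bonds change, the electronic energy at B3LYP-D3(BJ)/def2-SVP in the gas phase stands at 3.0 kcal/mol above the minimum at the reactant end of the path; N5-C3 is 1.55 Å long (bond order 0.81), O1-C3 is 2.27 Å long (0.07). At 50% of that stretch the path is not yet at its end: the energy there lies 17.2 kcal/mol above the minimum at the product end of the path. The whole step has a reaction energy of -14.2 kcal/mol in electronic energy between the minima at the two ends of the path at B3LYP-D3(BJ)/def2-SVP in the gas phase. The blind forecast that the path would run in one stage holds: the path runs in one stage.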